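The question is how high the barrier of the step `C1CC[NH+:1]([C@@]([C@@H]2N[C@@H]3[C@H](O)[C@H]([C@@H]([C@@H](CO)N3C2)O)O)(OCC(F)(F)F)[O-:3])C1.c1cc[c:7](=[O:2])[nH:8]c1>>[C@H]1(CO)N2[C@H](N[C@H](C2)[C@]([N:1]2CCCC2)(OCC(F)(F)F)[OH:3])[C@H](O)[C@@H](O)[C@@H]1O.c1ccc[n:8][c:7]1[OH:2]` lies, and what its changing bonds look like at the saddle point.

The forecaster could see the structures, the bonds that change, the level and the medium, but it could see no number of the calculation. In the substrate, N1 is a ring nitrogen with a positive formal charge and bears H1. O3 has a negative formal charge, and N1 and O3 are both bonded to one carbon, which also bears the trifluoroethoxy group. The pyridone bears H8 on its ring nitrogen N8, and its C7, the neighbour of N8, bears O2. Two bonds form, O3-H8 and H1-O2, and two break, N1-H1 and N8-H8. In kind, the step is a proton relay through 2-pyridone which converts a zwitterionic tetrahedral adduct into the neutral one.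

The forecaster reasoned that charge separation on atoms bonded to the same carbon would be very costly in the gas phase, and it expected the neutralising of that charge to provide a strong driving force. The forecaster judged O3 a very strong base, and it expected H8 to be strongly drawn toward O3 in the reactant. It expected a shallow minimum and only slight heavy-atom motion. The forecaster argued that zero-point loss of the stretching modes at the transition state should cut the free energy barrier further. The forecaster expected H8 to sit mainly on O3 at the saddle point, with that bond somewhat stretched compared with a normal hydroxyl bond. It reasoned that the pyridone would then become anion-like and pull H1 from the ammonium nitrogen; it expected N1-H1 to be clearly stretched, with the proton roughly central.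

The source of both energies and geometries is the neural network potential OrbMol v2. Gas-phase free energy (1 atm, 298 K, low modes after Grimme) is meant, counted from the path's first minimum; at the start of the path the molecules lie together as a single complex. The step has a barrier of 1.9 kcal/mol; the blind forecast of 2.5 kcal/mol for the barrier turned out 0.6 kcal/mol too high. It comes with a reaction energy of -0.3 kcal/mol, between the two end minima, the products lying together as one complex. At this level, and between these minima, the driving force is weaker than the forecaster expected. The start is one located arrangement of the partners, in one conformer, which need not be the lowest.

Now the geometry. Wiberg bond orders come from GFN2-xTB. Take proton H8, between N8 and O3. The reactant shows N8-H8 at 1.05 Å at the path's reactant end, and the saddle point shows N8-H8 at 1.35 Å at the saddle. On the other side of this proton the transition state has an O3-H8 distance of 1.15 Å at the saddle; the forecast of 1.12 Å for O3-H8 lay 0.03 Å too short. The product shows O3-H8 of length 0.99 Å at the path's end. At the saddle point the same proton carries an O3-H8 bond order of 0.50 at the saddle point and an N8-H8 bond order of 0.37. In the pyridone, the transition state has an O2-C7 bond order of 1.36.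

Next comes proton H1, between N1 and O2. At O2 the transition state has H1-O2 measuring 1.45 Å at the saddle point and an H1-O2 bond order of 0.22. H1-O2 at the saddle, 1.45 Å, is longer than O3-H8, 1.15 Å. The product shows H1-O2 at 1.01 Å at the product end. At N1 the transition state has an N1-H1 bond order of 0.67 in the transition state. The reactant shows N1-H1 at 1.04 Å in the path's first minimum. The saddle point shows N1-H1 measuring 1.11 Å at the saddle point; the forecast of 1.22 Å for N1-H1 lay 0.11 Å too long. The potential was trained to match ωB97M-V with def2-TZVPD. The energy of the saddle point was lowered by three tenths of a kcal/mol, to agree with DFT on steps of this kind. The drawing leaves out a hydrogen bond from a hydroxyl hydrogen of the substrate to O3, present at all three points.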